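Which bonds have to be made and broken in `C[CH2:4][O:3][C@@H:2](C)[O:1]N>>C[CH:2]=[O:3].C[CH2:4][O:1]N`, and how far does its barrier depend on the kind of calculation?

In this step one bond has to be made, C4-O1, and two have to be broken, C4-O3 and C2-O1, while C2-O3 rises to a double bond. Steps of two public data sets, computed anew, with the same pattern of forming, breaking and order-changing bonds between the same elements make up its class.

Let us read the reactant, `C[CH2:4][O:3][C@@H:2](C)[O:1]N`, along its chain. It is a neutral open chain with no ring and no formal charge on any atom. C2 stands between the two oxygens. It bears one hydrogen, one methyl group, O3 and O1, four different groups, and it is drawn as a stereocentre. O3 links C2 to C4. C4 is the methylene carbon of an ethyl group, so it bears two hydrogens and a methyl group besides O3. O1 links C2 to a nitrogen, and that nitrogen carries two hydrogens. The bond between O1 and the nitrogen stands on neither side of the list of changes, and each hydrogen stays on the atom that bears it in the reactant. The ethyl group and the methyl group on C2 stay whole as well.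

At the saddle point the reacting atoms C4, O3, C2 and O1 form a ring of four atoms.

Two neutral molecules stand on the product side. In acetaldehyde, `C[CH:2]=[O:3]`, the new feature is the carbonyl group: C2 now bears its hydrogen, its methyl group and a doubly bonded O3, and the stereocentre of the reactant has no counterpart here. In ethoxyamine, `C[CH2:4][O:1]N`, the new feature is the link between the ethyl group and O1, which now stands between C4 and the nitrogen.

Counted from the minimum at the reactant end of the path: electronic energies, gas phase, geometries from B3LYP-D3(BJ)/def2-SVP throughout. At M06-2X/def2-TZVP this step's barrier is 74.1 kcal/mol, at ωB97M-V/def2-TZVP 69.4 kcal/mol: a move by -4.7 kcal/mol. That move has a median of -3.6 kcal/mol in its class (112 steps computed alike) and runs from -5.0 kcal/mol to -2.8 kcal/mol in eight of ten: this step lies inside that span. In eight of ten or more of these steps the class's median, added to the barrier at M06-2X/def2-TZVP, gave the barrier at ωB97M-V/def2-TZVP to within 1.4 kcal/mol: on a next step of the class computed alike allow for that much. This step's own sum, 70.5 kcal/mol, misses its barrier at ωB97M-V/def2-TZVP by 1.1 kcal/mol: within the allowance; with nothing added the two barriers lie 4.7 kcal/mol apart; this step is one of the 112 steps counted.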